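What could anyone see before the calculation began? The structures, the bonds that change, the level and the medium; of the computed numbers, nothing. The step as drawn is `O=C1CC[N+:6](=[CH2:3])[N-:7]1.C/[CH:4]=[CH:8]\[N+](=O)[O-]>>C[C@H:4]1[CH2:3][N:6]2CCC(=O)[N:7]2[C@H:8]1[N+](=O)[O-]`. As drawn, from left to right, this step is a 1,3-dipolar cycloaddition of an azomethine imine to an alkene. Partner A is `[CH2:3]=[N+:6]1CCC(=O)[N-:7]1`, which bears C3, N6 and N7, and partner B is `C/[CH:4]=[CH:8]\[N+](=O)[O-]`, which bears C4 and C8.

The drawing can be read directly. In partner A, C3 is a methylene carbon joined by a double bond to N6, which bears the formal positive charge. N7, the neighbour of N6, bears the formal negative charge and is attached to the ring carbonyl. In partner B, the double bond joins C4, which bears the methyl group, to C8, which bears the nitro group. Two bonds have to form, C3-C4 and N7-C8. The drawing is silent on the spacing of these atoms at the saddle point and on the height of that saddle point.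

The forecaster reasoned that the nitro group would polarise the alkene and make C4, the carbon remote from it, the more electrophilic end. The forecaster judged C3 to be the most accessible atom of partner A, with substantial amplitude in the filled orbital. The forecaster expected N7 to lag, since its charge should be delocalised into the neighbouring carbonyl and it would have to bond to the carbon bearing the nitro group. The forecaster expected a C3-C4 distance at the transition state clearly shorter than the N7-C8 distance. The forecaster reasoned that partner A should be a reactive dipole and partner B a strongly activated alkene, and it guessed a barrier on those grounds. The forecaster concluded that a step so exothermic and so polarised should have an early transition state with the ring only loosely assembled.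

What has to be known to test all this? The two distances at the saddle point, the height of that saddle point, and how much of each new bond exists there.

Take C3-C4: the calculation has C3-C4 measuring 1.54 Å at the product end of the path, and C3-C4 measuring 2.07 Å at the transition state. The forecast of 2.15 Å for C3-C4 is 0.08 Å longer than the calculated value and counts as a hit.

Now N7-C8, the other new bond: the optimised structures have N7-C8 measuring 1.42 Å at the product end of the path, and N7-C8 measuring 2.34 Å at the transition state. The forecast of 2.55 Å for N7-C8 is 0.21 Å longer than the calculated value.

The energies come next. Here the level is ωB97M-V/def2-TZVP//B3LYP-D3(BJ)/def2-SVP in the gas phase, energies are told in electronic energy and a barrier is measured from the separated molecules, save where something else is named. The path computed for this step runs through the exo saddle point, though the endo one is lower in energy. The two ends of the step lie apart by a reaction energy of -49.1 kcal/mol at ωB97M-V/def2-TZVP//B3LYP-D3(BJ)/def2-SVP in the gas phase, in electronic energy, between the separate, relaxed molecules of the two sides. How is the climb built up from the two partners? The 11.9 kcal/mol of electronic energy to distort partner A, the 12.0 kcal/mol of electronic energy to distort partner B and the electronic interaction energy of -19.8 kcal/mol between them add up to the barrier of 4.1 kcal/mol in electronic energy above the separated molecules at B3LYP-D3(BJ)/def2-SVP in the gas phase. The step itself faces a 9.7 kcal/mol barrier at ωB97M-V/def2-TZVP//B3LYP-D3(BJ)/def2-SVP in the gas phase, in electronic energy, above the separated molecules. The blind forecast of 9.5 kcal/mol for the barrier in electronic energy above the separated molecules at ωB97M-V/def2-TZVP//B3LYP-D3(BJ)/def2-SVP in the gas phase lies 0.2 kcal/mol under the calculated value and counts as a hit.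

What remains is the look of the saddle point: how much of each bond exists there? By bond order is meant the Wiberg bond order in the IAO basis, by charge the IAO charge, at B3LYP-D3(BJ)/def2-SVP. For the two new bonds the calculation has a C3-C4 bond order of 0.44 at the transition state and an N7-C8 bond order of 0.25. The two bonds drawn double in the partners stand at a C3-N6 bond order of 1.33 and a C4-C8 bond order of 1.44. How far along the way do those new bonds stand? C3-C4 has covered 45% of the way to its product bond order, and N7-C8 has covered 24% of the way to its product bond order. The two forming bonds have made 34% of their change in bond order on average. The blind forecast that the transition state would be early holds: this is an early transition state.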